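Bonds to make and break, by label, all in one line: `CC(C)/[CH:5]=[S+:4]/[O-:6].C[C:1]#[CH:7]>>CC(C)[C@@H:5]1[S:4][O:6][CH:7]=[C:1]1C`. The step drawn here, read from left to right, is a 1,3-dipolar cycloaddition of a sulfine (a thiocarbonyl oxide) to an alkyne.

Notes to self, atom by atom. Two bonds form: C5-C1 and O6-C7. No bond breaks outright as drawn. C5-S4 drops to a single bond, and C1-C7 drops from a triple to a double bond. S4-O6 is drawn single on both sides, so I give it no word of change here.

Now the molecules. The sulfine `CC(C)/[CH:5]=[S+:4]/[O-:6]` is a chain of three atoms, C5, S4 and O6, with the formal plus charge on S4 and the formal minus charge on O6. C5 bears one hydrogen and an isopropyl group, so the branch carbon of that group is bonded directly to a reacting atom, and its two methyl groups stand on that branch carbon. The alkyne `[CH:7]#[C:1]C` is propyne. C7 is its terminal carbon and bears one hydrogen; C1 bears a methyl group.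

The two ends of the alkyne are different, and the drawn product says which goes where: C1, with its methyl group, joins C5, and C7, with its hydrogen, joins O6. Both carbons of the new C5-C1 bond therefore carry an alkyl group, isopropyl on C5 and methyl on C1. C7 keeps its hydrogen.

The product `C[C:1]1=[CH:7][O:6][S:4][C@H:5]1C(C)C` has a ring of five atoms. Going round it: C5, S4, O6, C7, C1, and back to C5. The formal charges are gone, and S4 is neutral, bonded to C5 and O6. The C1-C7 double bond lies inside the ring, with the methyl group on C1 and O6 and the hydrogen on C7. C5 now carries four different groups: hydrogen, isopropyl, S4 and C1. It is a stereocentre, and its configuration is specified in the drawing.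

At the saddle point the reacting atoms C1, C7, O6, S4 and C5 form a ring of five atoms.

How far a bond has come means the share that it has made of its change in Wiberg bond order between the path's two ends; energies are electronic, at B3LYP-D3(BJ)/def2-SVP, in the gas phase, counted from the complex of the two partners. 20.2 kcal/mol up to the saddle point, -57.5 kcal/mol from end to end of the path. The saddle point in numbers: C5-C1 2.27 Å (bond order 0.33) and O6-C7 2.10 Å (bond order 0.32). On the mean the two forming bonds have come 31% of their way at the saddle point; the 405 steps of its class computed alike show a median of 30%, eight of ten between 28% and 31%: this step lies at the upper edge of that span. Of these steps the half with a reaction energy of -57.5 kcal/mol or under has its saddle points at a median of 29%, the other half at 30%: in this class the two halves do not part clearly; this step is of the more downhill half. Beside two other classes computed alike, from the most downhill on, each with its median reaction energy and the median of how far the bonds have come at its saddle points: this step's class, 405 steps: -57.5 kcal/mol, 30%; a [2+2] cycloaddition of a ketene with an alkene to a cyclobutanone, 53 steps: -28.4 kcal/mol, 41%; a [2+2] cycloreversion of a beta-lactam to an alkene and an isocyanate, 34 steps: +13.8 kcal/mol, 66%. Oxidised sulfur needs a larger basis than def2-SVP. With the geometries unchanged, a better level, ωB97M-V/def2-TZVP, gives this step a barrier of 27.6 kcal/mol and a reaction energy of -47.7 kcal/mol. At ωB97M-V/def2-TZVP the median reaction energy for this step's class would be about -50 kcal/mol in place of -57.5 kcal/mol.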